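`C/[N:3]=[N+:9](\C)[N-:8]C(=O)C(F)(F)F.N#CC[CH:6]=[CH2:1]`

Start with the groups as drawn. The nitrogen partner `C/[N:3]=[N+:9](\C)[N-:8]C(=O)C(F)(F)F` is the same in both reactions: N3 carries a methyl group and is double-bonded to N9, which carries another methyl group and the formal plus charge, while N8 carries the formal minus charge and a trifluoroacetyl group. The alkene has a bare methylene end, C1, and a substituted end, C6. N3-C6 and N8-C1 form, and C6-C1 and N3-N9 each drop to a single bond. In both reactions the reacting atoms form a ring of five atoms on an exo path, and the methoxycarbonyl member is s-trans as well.

The one change stands on C6, an atom that gains a bond. In `[CH2:1]=[CH:6]CC#N` C6 carries a cyanomethyl group, with a methylene between C6 and the cyano group. In `[CH2:1]=[CH:6]C(=O)OC` C6 carries a methoxycarbonyl group, with the ester carbonyl carbon bonded directly to C6.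

The forecaster reasoned that the cyano group could act only inductively through the methylene. The ester should conjugate with the double bond and give a much lower empty orbital. The forecaster expected the ester to polarize the alkene and make C1 the natural site for nucleophilic attack. The forecaster reasoned that N8 would be the nucleophilic end of its partner and that the bond to C1 would suit that polarization. The forecaster concluded that the methoxycarbonyl member would have the lower barrier. It guessed a size for the gap as well.

Barriers are counted from the separated molecules; unless something else is named they are given in electronic energy, in the gas phase, at ωB97M-V/def2-TZVP//B3LYP-D3(BJ)/def2-SVP. The blind forecast that the methoxycarbonyl member would have the lower barrier holds: the barrier in electronic energy above the separated molecules at ωB97M-V/def2-TZVP//B3LYP-D3(BJ)/def2-SVP in the gas phase for the methoxycarbonyl member, 6.5 kcal/mol, is lower than that for the cyanomethyl member, 8.8 kcal/mol. On the size, the blind forecast of 4.0 kcal/mol for the gap by which the methoxycarbonyl member would lie below the other, both barriers taken in electronic energy above the separated molecules at ωB97M-V/def2-TZVP//B3LYP-D3(BJ)/def2-SVP in the gas phase, came out 1.7 kcal/mol too large, which counts as a hit. Set member against member, the barrier in electronic energy above the separated molecules at ωB97M-V/def2-TZVP//B3LYP-D3(BJ)/def2-SVP in the gas phase of the cyanomethyl member lies 2.3 kcal/mol above that of the methoxycarbonyl member. A second pair of barriers comes with the geometries: the barrier in electronic energy above the separated molecules at B3LYP-D3(BJ)/def2-SVP in the gas phase for the cyanomethyl member, 1.3 kcal/mol, is higher than that for the methoxycarbonyl member, -1.4 kcal/mol.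

Now the transition states. Bond orders are Wiberg bond orders in the IAO basis and charges are IAO charges, at B3LYP-D3(BJ)/def2-SVP. The group sits on C6. The bond at that atom is N3-C6, and there N3-C6 at the transition state of the cyanomethyl member, 2.13 Å, is shorter than that bond at the transition state of the methoxycarbonyl member, 2.17 Å. At the methylene end, N8-C1 at the transition state of the methoxycarbonyl member, 2.02 Å, is shorter than that bond at the transition state of the cyanomethyl member, 2.09 Å. Within the cyanomethyl member, N3-C6 at the transition state of the cyanomethyl member, 2.13 Å, is longer than N8-C1, 2.09 Å, and at the transition state of the cyanomethyl member, N3-C6 and N8-C1 are about equally far along. The transition state of the cyanomethyl member is early. Within the methoxycarbonyl member, N8-C1 at the transition state of the methoxycarbonyl member, 2.02 Å, is shorter than N3-C6, 2.17 Å, and the transition state of the methoxycarbonyl member is central.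

Then the charges on the four atoms that take up the new bonds. The atom with the group comes up at once: the charge on C6 at the transition state of the cyanomethyl member, -0.11 e, is more positive than that at the transition state of the methoxycarbonyl member, -0.19 e. Across on the methylene end, the charge on C1 at the transition state of the methoxycarbonyl member, -0.22 e, is more positive than that at the transition state of the cyanomethyl member, -0.25 e. On the nitrogen side, the charge on N3 at the transition state of the methoxycarbonyl member, -0.18 e, is more positive than that at the transition state of the cyanomethyl member, -0.21 e, and the charge on N8 at the transition state of the methoxycarbonyl member, -0.23 e, and that at the transition state of the cyanomethyl member, -0.23 e, are about the same. Where the step ends, the reaction energy in electronic energy between the separate, relaxed molecules of the two sides at ωB97M-V/def2-TZVP//B3LYP-D3(BJ)/def2-SVP in the gas phase for the methoxycarbonyl member, -44.2 kcal/mol, is higher than that for the cyanomethyl member, -47.1 kcal/mol.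

Which distance at the transition state goes with the barrier in this pair?

In this pair the lower barrier in electronic energy above the separated molecules at ωB97M-V/def2-TZVP//B3LYP-D3(BJ)/def2-SVP in the gas phase goes with the shorter N8-C1 distance at the transition state.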